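`Fc1cccc([C@@H:1]2[CH:3]=[CH:4][O:2]2)c1>>Fc1cccc(/[CH:1]=[CH:3]/[CH:4]=[O:2])c1`

`C[Si](C)(C)[C@H:1]1[CH:3]=[CH:4][O:2]1>>C[Si](C)(C)/[CH:1]=[CH:3]/[CH:4]=[O:2]`

As drawn, from left to right, either reaction is a four-electron ring opening of a 2H-oxete.

The single change between the two structures is the group on C1, one of the two atoms of the bond that breaks: a 3-fluorophenyl group in the 3-fluorophenyl member, a trimethylsilyl group in the trimethylsilyl member. Each reactant is a four-membered ring of three carbons and one oxygen, with one carbon-carbon double bond in the ring. Around that ring, C1 is joined to O2 and to C3, C3 is double-bonded to C4, and C4 is joined to O2; C1 also carries one hydrogen. In the 3-fluorophenyl member, C1 is bonded to a carbon of the benzene ring, and the fluorine stands meta to that carbon. In the trimethylsilyl member, C1 is bonded to silicon, which carries three methyl groups. In both reactions O2-C1 breaks, and no new bond forms. C3-C1 rises to a double bond, O2-C4 rises to a double bond, and C4-C3 drops to a single bond. Each product is an open-chain unsaturated aldehyde, with C4 as the aldehyde carbon and O2 as its oxygen, and with the group on C1 trans to C4 across the C3-C1 double bond.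

A barrier means, for both members, the height above the reactant at its lowest located minimum; each structure is optimised at B3LYP-D3(BJ)/def2-SVP, and the harmonic frequencies are computed on it at the same level; every barrier below is computed at B3LYP-D3(BJ)/def2-SVP in the gas phase; no lower barrier is named where the two lie within 1.0 kcal/mol; a free energy here means 298.15 K and an ideal gas at 1 atm for every molecule. In electronic energy the calculation gives 17.1 kcal/mol for the 3-fluorophenyl member and 25.4 kcal/mol for the trimethylsilyl member; between the two lies a gap of 8.3 kcal/mol, the 3-fluorophenyl member being the lower. The 3-fluorophenyl member comes to a barrier of 16.5 kcal/mol in free energy, the trimethylsilyl member to one of 23.1 kcal/mol; the 3-fluorophenyl member's is the lower by 6.6 kcal/mol. The 3-fluorophenyl member's barrier moves by -0.6 kcal/mol from electronic energy to free energy, the trimethylsilyl member's by -2.3 kcal/mol; the gap, the trimethylsilyl member's barrier less the 3-fluorophenyl member's, goes from +8.3 kcal/mol to +6.6 kcal/mol: a move of 1.7 kcal/mol. Across 368 counted pairs of 264 reactions in this class, the sizes of the moves have these medians: 1.9 kcal/mol for a barrier, 0.4 kcal/mol for a gap; for eight of ten gaps the move is 1.0 kcal/mol or less; counted over the 296 pairs whose gap is called in electronic energy: the same order in free energy in 282, the other order in none, too close to call in 14; this pair is among those counted. Should a further pair of this class come up, the gap in electronic energy carries over to free energy as it is, within 1.0 kcal/mol in eight cases of ten; against a gap's 0.4 kcal/mol, a barrier's own median move is 1.9 kcal/mol: twice as much or more; the 1.0 kcal/mol comes from the spread of the gaps' moves and says nothing of the error of the harmonic treatment. This pair's gap moves by 1.7 kcal/mol, beyond the allowance of 1.0 kcal/mol; the 3-fluorophenyl member has the lower barrier in electronic energy and in free energy alike: the order holds.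

How often such an estimate holds was counted on some computed cases of the class; for further cases it may hold less often.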